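The forecaster could see the drawn structures and the bonds that change. It could see no energy, no length and no charge from the calculation. The reaction before it is `F/[CH:1]=[CH:5]/[CH:8]=[CH2:3].C[Si](C)(C)C[CH:4]=[O:9]>>C[Si](C)(C)C[C@@H:4]1[CH2:3][CH:8]=[CH:5][C@H:1](F)[O:9]1`.

As drawn, from left to right, this step is a hetero-Diels-Alder reaction of a diene with a heterodienophile.

Partner A is `[CH2:3]=[CH:8]/[CH:5]=[CH:1]/F`, which bears C1, C3, C5 and C8, and partner B is `C[Si](C)(C)C[CH:4]=[O:9]`, which bears C4 and O9. Which atoms must meet? Reading the structures, C3-C4 forms and C1-O9 forms. C4-O9 drops to a single bond, and C3-C8 and C5-C1 drop to single bonds too, while C8-C5 rises to a double bond. The product is a six-membered ring that holds O9, with the fluorine on C1 and the trimethylsilylmethyl group on C4.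

How high should the barrier be? The forecaster judged that the carbonyl of partner B would be a reluctant reaction partner with no acid to activate it. It reasoned that the trimethylsilylmethyl group would donate electrons and leave C4 less electrophilic. The forecaster concluded that the carbonyl itself would set the height of the barrier, and it fixed a figure on that reasoning.

How should the two new bonds compare? The forecaster reasoned that the fluorine on C1 would polarize the diene and make C3 the nucleophilic end. It expected C3 to pair with the electrophilic C4. The forecaster argued that this pairing would carry the main interaction. C3-C4 should therefore be the tighter of the two forming bonds, and C1-O9 should stay considerably longer.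

Where on the path should the transition state lie? The forecaster concluded that it would be early, since C1-O9 would still be long and the diene only partly reorganized.

Now the climb itself. Energies are given in enthalpy at ωB97M-V/def2-TZVP//B3LYP-D3(BJ)/def2-SVP in the gas phase and a barrier is counted from the separated molecules, unless something else is named. Keeping the structures of the saddle point and of the minima on both sides as B3LYP-D3(BJ)/def2-SVP gave them, the barrier in enthalpy above the separated molecules in the gas phase is 19.7 kcal/mol at B3LYP-D3(BJ)/def2-SVP, 26.7 kcal/mol at ωB97X-D/6-311+G(d,p), 22.9 kcal/mol at ωB97X-D/def2-SVP, 27.7 kcal/mol at ωB97X-D/def2-TZVP and 25.6 kcal/mol at ωB97M-V/def2-TZVP. The blind forecast of 24.0 kcal/mol for the barrier in enthalpy above the separated molecules at ωB97M-V/def2-TZVP//B3LYP-D3(BJ)/def2-SVP in the gas phase turned out 1.6 kcal/mol too low, which counts as a hit.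

What does a continuum medium do to that climb? The barrier, counted from the separated molecules, rises by 1.2 kcal/mol on the way from the gas phase into the SMD (solvation model based on density) continuum model of toluene, at B3LYP-D3(BJ)/def2-SVP, in electronic energy. The barrier, counted from the separated molecules, rises by 1.9 kcal/mol on the way from the gas phase into the SMD (solvation model based on density) continuum model of acetonitrile, at B3LYP-D3(BJ)/def2-SVP, in electronic energy. The step as a whole comes out at a -27.3 kcal/mol reaction energy at ωB97M-V/def2-TZVP//B3LYP-D3(BJ)/def2-SVP in the gas phase, in enthalpy, between the separate, relaxed molecules of the two sides.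

What does the saddle point look like? Its reacting atoms form a ring of six atoms, and the structure is endo. The saddle point carries a single imaginary frequency of 531i cm-1, and the path has a single stage.

How long are the forming bonds there? The optimised structure has a C3-C4 distance of 2.08 Å at the transition state. The forecast of 2.15 Å for C3-C4 turned out 0.07 Å too long, which counts as a hit. For the carbon-oxygen bond, the same structure has a C1-O9 distance of 1.98 Å. The forecast of 2.45 Å for C1-O9 turned out 0.47 Å too long. The path ends with a C3-C4 distance of 1.53 Å at the product end of the path and a C1-O9 distance of 1.37 Å.

Which way does charge travel between the partners? The charges are IAO charges and the bond orders are of Wiberg's kind, in the IAO basis, at B3LYP-D3(BJ)/def2-SVP. Among the frontier orbitals, the gap from the HOMO of partner A to the LUMO of partner B at B3LYP-D3(BJ)/def2-SVP, 5.9 eV, and the gap from the HOMO of partner B to the LUMO of partner A at B3LYP-D3(BJ)/def2-SVP, 5.8 eV, are about the same. In the computed structure, partner A has given up 0.16 e of charge at the transition state, and partner B has taken up 0.16 e of charge at the transition state. Atom by atom, C1 carries 0.15 e on C1 at the reactant end of the path and then 0.30 e on C1 at the transition state. The carbonyl carbon C4 carries 0.27 e on C4 at the reactant end of the path and then 0.18 e on C4 at the transition state.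

How far have the bonds come at the saddle point? The new bonds stand at C3-C4 with a bond order of 0.45 and C1-O9 with a bond order of 0.36. The diene part shows C8-C5 with a bond order of 1.43, C3-C8 with a bond order of 1.41 and C5-C1 with a bond order of 1.39. The carbonyl shows C4-O9 with a bond order of 1.39. C3-C4 has covered 45% of the way to its product bond order, and C1-O9 has covered 34% of the way to its product bond order. On average the two forming bonds stand at 40% of their change in bond order. The blind forecast that the transition state would be early holds: the transition state is early.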